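Read `N#CC[N:3]=[N+:1]=[N-:4].C[C:9](C)=[CH2:2]>>C[C:9]1(C)[N:3](CC#N)[N:1]=[N:4][CH2:2]1` for the bonds to make and break: N3-C9 forms, N4-C2 forms, N3-N1 drops to a single bond and C9-C2 drops to a single bond. Nothing comes apart as drawn: every atom of both molecules ends up in the one product. As drawn, from left to right, this step is a 1,3-dipolar cycloaddition of an azide to an alkene.

The azide is `N#CC[N:3]=[N+:1]=[N-:4]`. Its chain of three nitrogens runs N3, N1, N4, drawn with two double bonds in a row, a positive charge on N1 and a negative charge on N4. N3 is the end nitrogen that carries the substituent, a cyanomethyl group: a methylene carbon with the cyano group on it. The cyano group is drawn the same on both sides of the arrow. N4 is the bare end of the chain, bonded to N1 alone.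

The alkene is `C[C:9](C)=[CH2:2]`, isobutene. C9 carries two methyl groups and no hydrogen; C2 is a methylene end with two hydrogens. The labels set out the pairing: the nitrogen with the substituent goes onto the carbon with the two methyl groups, and the bare nitrogen end goes onto the methylene end.

The product is `C[C:9]1(C)[CH2:2][N:4]=[N:1][N:3]1CC#N`, with a new five-membered ring of C9, N3, N1, N4 and C2. N3 now bears three single bonds, one of them to the cyanomethyl group. C9 now bears its two methyl groups, N3 and C2. N1-N4 is drawn double on both sides of the arrow, and the formal charges on N1 and N4 are gone.

Both barriers are electronic energies in the gas phase, counted from the separated molecules, on geometries from B3LYP-D3(BJ)/def2-SVP. 12.2 kcal/mol at B3LYP-D3(BJ)/def2-SVP, 16.2 kcal/mol at B3LYP-D3(BJ)/def2-TZVP: this step's barrier moves by +4.0 kcal/mol between the two. Over 443 steps of the class, computed alike, that change has a median of +4.2 kcal/mol; its middle eight tenths run from +3.4 kcal/mol to +5.3 kcal/mol: this step lies inside that span. For a next step of this class computed alike: add the class's median to the barrier at B3LYP-D3(BJ)/def2-SVP and allow for 1.1 kcal/mol: so near the sum came to the barrier at B3LYP-D3(BJ)/def2-TZVP in eight of ten or more of these steps. For this step too the sum came within the allowance: 16.4 kcal/mol, 0.2 kcal/mol from its barrier at B3LYP-D3(BJ)/def2-TZVP.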